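`C/[N+:1]([CH2-:9])=[CH:5]/C.COCC[C:7]#[CH:6]`

Five atoms form the ring in which the bonds change at the saddle point, N1, C5, C6, C7 and C9, and their labels stand in the reaction as drawn: `C/[N+:1]([CH2-:9])=[CH:5]/C.COCC[C:7]#[CH:6]>>COCC[C:7]1=[CH:6][C@@H:5](C)[N:1](C)[CH2:9]1`. As drawn, from left to right, this step is a 1,3-dipolar cycloaddition of an azomethine ylide to an alkyne.

What can be read off the structures? N1 carries a formal positive charge and a methyl group, C9 is a methylene end with a formal negative charge, and C5 bears a methyl group and is double-bonded to N1. On the other side, C6 is the terminal carbon of the triple bond and C7 carries the chain with the methoxy group. Two bonds form, C5-C6 and C9-C7. C5-N1 drops to a single bond, and C6-C7, a triple bond in the alkyne, is a double bond in the five-membered ring of the product.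

How high is the saddle point between these structures, and does that figure stay the same from one level of theory to another? The first thing to know is where the geometries come from. The saddle point and the minima on both sides were optimised at B3LYP-D3(BJ)/def2-SVP in the gas phase, and every other level here is a single point on those geometries. Next, which energy is meant, and counted from where? Unless something else is named, barriers are counted from the separated molecules and given in electronic energy, in the gas phase, at B3LYP-D3(BJ)/def2-SVP.

How high, then, is the saddle point? The calculation gives a barrier of 1.4 kcal/mol at B3LYP-D3(BJ)/def2-SVP in the gas phase, in electronic energy, above the separated molecules. Is that the whole climb? The partners also form a complex on the way in, and starting from that minimum the step faces a barrier of 5.7 kcal/mol at B3LYP-D3(BJ)/def2-SVP in the gas phase, in electronic energy, above the complex of the two partners. How far apart are the two counts? Counted from the complex of the two partners the barrier in electronic energy at B3LYP-D3(BJ)/def2-SVP in the gas phase is 4.3 kcal/mol higher than counted from the separated molecules. One caution: in a basis of this size each partner borrows the other's basis functions once the two are close, which lowers the complex and the transition state by a few kcal/mol against the separated molecules (basis-set superposition). And the step as a whole? It comes with a -83.1 kcal/mol reaction energy at B3LYP-D3(BJ)/def2-SVP in the gas phase, in electronic energy, between the separate, relaxed molecules of the two sides.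

What remains of these numbers on the same structures at another level? The next level to ask keeps the same basis set. There the step has a barrier of 0.4 kcal/mol at PBE0-D3(BJ)/def2-SVP//B3LYP-D3(BJ)/def2-SVP in the gas phase, in electronic energy, above the separated molecules. Going from B3LYP-D3(BJ)/def2-SVP to PBE0-D3(BJ)/def2-SVP//B3LYP-D3(BJ)/def2-SVP, in electronic energy in the gas phase, moves the barrier, counted from the separated molecules, by 1.0 kcal/mol: the two values count as about the same. The other starting point needs the same check, and there the calculation has a barrier of 4.3 kcal/mol at PBE0-D3(BJ)/def2-SVP//B3LYP-D3(BJ)/def2-SVP in the gas phase, in electronic energy, above the complex of the two partners. The whole step comes with a -92.6 kcal/mol reaction energy at PBE0-D3(BJ)/def2-SVP//B3LYP-D3(BJ)/def2-SVP in the gas phase, in electronic energy, between the separate, relaxed molecules of the two sides.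

One level remains, with another functional and another basis set. Its figure for the saddle point is a barrier of 4.6 kcal/mol at M06-2X/def2-TZVP//B3LYP-D3(BJ)/def2-SVP in the gas phase, in electronic energy, above the separated molecules. Going from B3LYP-D3(BJ)/def2-SVP to M06-2X/def2-TZVP//B3LYP-D3(BJ)/def2-SVP, in electronic energy in the gas phase, raises the barrier, counted from the separated molecules, by 3.2 kcal/mol. For the whole step the closing number is a -78.5 kcal/mol reaction energy at M06-2X/def2-TZVP//B3LYP-D3(BJ)/def2-SVP in the gas phase, in electronic energy, between the separate, relaxed molecules of the two sides.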